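Start with the drawing. The diene is `CC(=O)O/[CH:8]=[CH:1]/[CH:3]=[CH2:7]`: C8 carries the acetoxy group through its ester oxygen, C1 and C3 sit in the middle, and C7 is a methylene end with no substituent. The aldehyde is `c1coc(C[CH:9]=[O:2])c1`: C9 is the carbonyl carbon, double-bonded to O2, and a methylene joins it to the furan ring, making a furylmethyl group.

One of the four paths, drawn in full: `CC(=O)O/[CH:8]=[CH:1]/[CH:3]=[CH2:7].c1coc(C[CH:9]=[O:2])c1>>CC(=O)O[C@H:8]1[CH:1]=[CH:3][CH2:7][O:2][C@H:9]1Cc1ccco1`. Two new bonds form in every path, closing a six-membered ring that holds O2. In the ortho paths C8-C9 forms and C7-O2 forms. In the meta paths C7-C9 forms and C8-O2 forms. In all four, C9-O2 drops to a single bond, C8-C1 and C3-C7 drop to single bonds, and C1-C3 rises to a double bond. Each pairing then splits by name into endo and exo. The products are `CC(=O)O[C@H]1C=CCO[C@H]1Cc1ccco1` for endo ortho, `CC(=O)O[C@@H]1C=CC[C@@H](Cc2ccco2)O1` for exo meta, `CC(=O)O[C@@H]1C=CC[C@H](Cc2ccco2)O1` for endo meta and `CC(=O)O[C@@H]1C=CCO[C@H]1Cc1ccco1` for exo ortho. The ortho products have the acetoxy and furylmethyl groups on adjacent ring carbons, and the meta products have them on the two carbons flanking the ring oxygen.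

The forecaster reasoned that the acetoxy oxygen would push electron density through the diene onto C7. It reasoned that C7 would then be the nucleophilic end, with C9 as the electrophilic atom and O2 as the nucleophilic one. The forecaster expected that the meta pairing would suit the partners at both new bonds, and it expected that the ortho pairing would suit them at neither end. The forecaster argued that groups on adjacent ring carbons would add a further penalty to the ortho paths. The forecaster expected that both meta barriers would lie below both ortho barriers. In the meta pair the furan ring should lean over the diene in the endo arrangement, and the forecaster expected that endo meta would lie below exo meta. For the ortho pair the forecaster expected that the adjacent groups would interfere in the endo arrangement and that exo ortho would lie below endo ortho.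

Unless the sentence names something else, read every energy as electronic energy at ωB97M-V/def2-TZVP on geometries from B3LYP-D3(BJ)/def2-SVP in the gas phase and every barrier as measured from the separated molecules. The blind forecast that the barriers would rise in the order the endo meta path, the exo meta path, the exo ortho path and the endo ortho path does not hold: in rising order of the barrier in electronic energy above the separated molecules at ωB97M-V/def2-TZVP//B3LYP-D3(BJ)/def2-SVP in the gas phase: the endo meta path, 18.1 kcal/mol, and the exo meta path, 18.7 kcal/mol, about the same; the endo ortho path, 22.3 kcal/mol; the exo ortho path, 24.8 kcal/mol.

Now the geometries. Each transition state holds the reacting atoms in a ring of six atoms. The new bonds come out with C8-C9 at 2.06 Å and C7-O2 at 1.97 Å at the transition state of the endo ortho path. The meta pairing brings C7-C9 at 2.02 Å and C8-O2 at 2.09 Å at the transition state of the exo meta path, then C7-C9 at 2.00 Å and C8-O2 at 2.09 Å at the transition state of the endo meta path. Back on the ortho side there is C8-C9 at 2.11 Å and C7-O2 at 1.98 Å at the transition state of the exo ortho path.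

Back at the meta pair, the barrier in electronic energy above the separated molecules at ωB97M-V/def2-TZVP//B3LYP-D3(BJ)/def2-SVP in the gas phase of the endo meta path and that of the exo meta path lie 0.6 kcal/mol apart, which counts as about the same. The endo meta path and the exo meta path lie too close to name a winner. Across the fork, the barrier in electronic energy above the separated molecules at ωB97M-V/def2-TZVP//B3LYP-D3(BJ)/def2-SVP in the gas phase of the endo ortho path lies 4.2 kcal/mol above that of the endo meta path. Set against the other ortho path, the barrier in electronic energy above the separated molecules at ωB97M-V/def2-TZVP//B3LYP-D3(BJ)/def2-SVP in the gas phase of the endo meta path lies 6.7 kcal/mol below that of the exo ortho path.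

How far along is each transition state? By bond order is meant the Wiberg bond order in the IAO basis, by charge the IAO charge, at B3LYP-D3(BJ)/def2-SVP. The transition state of the endo ortho path is central, and the transition state of the exo ortho path is central. The transition state of the exo meta path is early, and the transition state of the endo meta path is early. On the two new bonds of the meta paths, at the transition state of the exo meta path, C7-C9 is further along than C8-O2, and C7-C9 is further along than C8-O2 at the transition state of the endo meta path.

Next, the atom that every path binds to a new carbon. In rising order of the charge on O2 at the transition state: the endo meta path, -0.49 e, and the exo meta path, -0.49 e, about the same; the endo ortho path, -0.43 e, and the exo ortho path, -0.41 e, about the same. The carbon taking O2 differs across the fork. C8 takes it on the meta side, with a charge of 0.19 e on C8 at the transition state of the exo meta path, and a charge of 0.18 e on C8 at the transition state of the endo meta path. C7 takes it on the ortho side, with a charge of -0.13 e on C7 at the transition state of the endo ortho path, and a charge of -0.12 e on C7 at the transition state of the exo ortho path.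

Does the charge on O2 at the transition state go along with the barrier?

Among the four paths, in every pair that differs in both, the lower barrier in electronic energy above the separated molecules at ωB97M-V/def2-TZVP//B3LYP-D3(BJ)/def2-SVP in the gas phase goes with the more negative charge on O2 at the transition state; in one further pair the barrier differs though that charge does not.

Now the reaction energies. In rising order of the reaction energy in electronic energy between the separate, relaxed molecules of the two sides at ωB97M-V/def2-TZVP//B3LYP-D3(BJ)/def2-SVP in the gas phase: the exo meta path, -35.7 kcal/mol, and the endo meta path, -35.3 kcal/mol, about the same; the exo ortho path, -30.0 kcal/mol, and the endo ortho path, -29.9 kcal/mol, about the same. Does the reaction energy go along with the barrier here?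

Among the four paths, in every pair that differs in both, the lower barrier in electronic energy above the separated molecules at ωB97M-V/def2-TZVP//B3LYP-D3(BJ)/def2-SVP in the gas phase goes with the lower reaction energy between the separate, relaxed molecules of the two sides; in one further pair the barrier differs though the reaction energy does not.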